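`[CH:3]#[CH:2].C1CC1O[BH:1]OC1CC1`

Start with what you can see. B1 carries two oxygen atoms, each leading to a cyclopropyl ring, and one hydrogen, H1. Its partner is a bare alkyne, with only hydrogen on C3 and C2. Here is the step as drawn: `[CH:3]#[CH:2].C1CC1O[BH:1]OC1CC1>>C1CC1O[B:1](OC1CC1)[CH:3]=[CH2:2]`. Two bonds form, C3-B1 and C2-H1, and one breaks, B1-H1. As drawn, from left to right, this step is a hydroboration of an alkyne by a free monomeric borane, boron and hydrogen adding to one side over four centres.

What would you expect from the structures alone? The forecaster reasoned that the oxygen lone pairs would feed the empty boron orbital and leave B1 less electrophilic. That donation would have to be partly disrupted before the alkyne could bind, so the barrier should stand above that of a simple dialkylborane-type addition. And the energy of the whole step? The forecaster argued that the strong sigma bonds formed would outweigh the loss of the weak pi bond and of B1-H1. It reasoned that the vinyl group and boron would also gain some conjugation.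

Now to the calculation. The level is ωB97M-V/def2-TZVP//B3LYP-D3(BJ)/def2-SVP in the gas phase and the energies are given in electronic energy, unless something else is named; a barrier is counted from the separated molecules. How high is the climb? The saddle point stands at a barrier of 31.6 kcal/mol in electronic energy above the separated molecules at ωB97M-V/def2-TZVP//B3LYP-D3(BJ)/def2-SVP in the gas phase. The blind forecast of 24.0 kcal/mol for the barrier in electronic energy above the separated molecules at ωB97M-V/def2-TZVP//B3LYP-D3(BJ)/def2-SVP in the gas phase was 7.6 kcal/mol too low.

Can you start the count elsewhere? Move the zero and the same saddle point carries a barrier of 35.8 kcal/mol in electronic energy above the complex of the two partners at ωB97M-V/def2-TZVP//B3LYP-D3(BJ)/def2-SVP in the gas phase. The two zeros can also be set side by side at the level of the geometries. Counted from the complex of the two partners the barrier in electronic energy at B3LYP-D3(BJ)/def2-SVP in the gas phase is 5.6 kcal/mol higher than counted from the separated molecules. One caution: in a basis of this size each partner borrows the other's basis functions once the two are close, which lowers the complex and the transition state by a few kcal/mol against the separated molecules (basis-set superposition).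

Now keep every geometry and change only the method behind the energy. The barrier in electronic energy above the separated molecules in the gas phase, always with the saddle point and the minima on both sides as optimised at B3LYP-D3(BJ)/def2-SVP, comes to 29.6 kcal/mol at B3LYP-D3(BJ)/def2-SVP, 31.1 kcal/mol at B3LYP-D3(BJ)/6-31G(d), 31.9 kcal/mol at M06-2X/def2-TZVP and 31.6 kcal/mol at ωB97M-V/def2-TZVP. With the functional kept, going from B3LYP-D3(BJ)/def2-SVP to B3LYP-D3(BJ)/6-31G(d)//B3LYP-D3(BJ)/def2-SVP, in electronic energy in the gas phase, raises the barrier, counted from the separated molecules, by 1.5 kcal/mol. With a new functional and basis, going from B3LYP-D3(BJ)/def2-SVP to M06-2X/def2-TZVP//B3LYP-D3(BJ)/def2-SVP, in electronic energy in the gas phase, raises the barrier, counted from the separated molecules, by 2.3 kcal/mol.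

And the medium, which comes last? Start with acetonitrile, in two continuum models: going from the gas phase to a conductor-like polarizable continuum model of acetonitrile at B3LYP-D3(BJ)/def2-SVP, in electronic energy, lowers the barrier, counted from the separated molecules, by 1.7 kcal/mol, and going from the gas phase to the SMD (solvation model based on density) continuum model of acetonitrile at B3LYP-D3(BJ)/def2-SVP, in electronic energy, lowers the barrier, counted from the separated molecules, by 2.1 kcal/mol. Toluene comes next, again in two: going from the gas phase to a conductor-like polarizable continuum model of toluene at B3LYP-D3(BJ)/def2-SVP, in electronic energy, moves the barrier, counted from the separated molecules, by 0.9 kcal/mol, which counts as about the same, and going from the gas phase to the SMD (solvation model based on density) continuum model of toluene at B3LYP-D3(BJ)/def2-SVP, in electronic energy, lowers the barrier, counted from the separated molecules, by 1.3 kcal/mol.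

Where does the step lead you? The step has a reaction energy in electronic energy between the separate, relaxed molecules of the two sides at ωB97M-V/def2-TZVP//B3LYP-D3(BJ)/def2-SVP in the gas phase that comes to -49.8 kcal/mol. The blind forecast of -36.0 kcal/mol for the reaction energy in electronic energy between the separate, relaxed molecules of the two sides at ωB97M-V/def2-TZVP//B3LYP-D3(BJ)/def2-SVP in the gas phase was 13.8 kcal/mol too high. The path has a reaction energy in electronic energy between the minima at the two ends of the path at ωB97M-V/def2-TZVP//B3LYP-D3(BJ)/def2-SVP in the gas phase that comes to -45.5 kcal/mol. The path also has a reaction energy in electronic energy between the minima at the two ends of the path at B3LYP-D3(BJ)/def2-SVP in the gas phase that comes to -48.2 kcal/mol.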